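Bonds to make and break in `COC(=O)CC[C:2]#[CH:9].C1CO[BH:6]O1>>COC(=O)CC[C:2](=[CH2:9])[B:6]1OCCO1`: C2-B6 forms, C9-H6 forms, and B6-H6 breaks. C2-C9 is drawn as a triple bond on the left and a double bond on the right. Reading the atoms off the drawing, C2 carries the chain with the ester group, and C9 is the terminal carbon with its one hydrogen. On the right, C2 holds boron and the chain, while C9 is a methylene end with two hydrogens, one of them the former H6. The five-membered ring around boron and the ester group are drawn the same on both sides.

As drawn, from left to right, this step is a hydroboration of an alkyne by a free monomeric borane, boron and hydrogen adding to one side over four centres.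

The saddle point and the minima on both sides were optimised at B3LYP-D3(BJ)/def2-SVP, and every other level below is a single point on those geometries. Open questions for these notes: how high is the barrier at each level, what is the reaction energy at each, and how far does each number differ from the geometry's own level?

Convention before any energy: here the level is B3LYP-D3(BJ)/def2-SVP in the gas phase, energies are told in electronic energy and a barrier is measured from the separated molecules, save where something else is named.

Start with the geometry's own level. Going from `C#CCCC(=O)OC` and `B1OCCO1` to the saddle point costs a 28.2 kcal/mol barrier at B3LYP-D3(BJ)/def2-SVP in the gas phase, in electronic energy, above the separated molecules. The full step to `C=C(CCC(=O)OC)B1OCCO1` carries a -53.2 kcal/mol reaction energy at B3LYP-D3(BJ)/def2-SVP in the gas phase, in electronic energy, between the separate, relaxed molecules of the two sides.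

Now the first single point, M06-2X/def2-TZVP. What does the barrier come to there? The calculation has a 33.5 kcal/mol barrier at M06-2X/def2-TZVP//B3LYP-D3(BJ)/def2-SVP in the gas phase, in electronic energy, above the separated molecules. For the full step, the same single points give a -46.2 kcal/mol reaction energy at M06-2X/def2-TZVP//B3LYP-D3(BJ)/def2-SVP in the gas phase, in electronic energy, between the separate, relaxed molecules of the two sides. Next, the shift against the starting level: set against B3LYP-D3(BJ)/def2-SVP, M06-2X/def2-TZVP//B3LYP-D3(BJ)/def2-SVP raises the barrier, counted from the separated molecules, by 5.3 kcal/mol; both barriers are in electronic energy in the gas phase.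

Then the second single point, ωB97X-D/6-311+G(d,p), with the same two questions. The saddle point lies at a 32.4 kcal/mol barrier at ωB97X-D/6-311+G(d,p)//B3LYP-D3(BJ)/def2-SVP in the gas phase, in electronic energy, above the separated molecules. The full step comes out with a -49.9 kcal/mol reaction energy at ωB97X-D/6-311+G(d,p)//B3LYP-D3(BJ)/def2-SVP in the gas phase, in electronic energy, between the separate, relaxed molecules of the two sides. And the shift for this one: set against B3LYP-D3(BJ)/def2-SVP, ωB97X-D/6-311+G(d,p)//B3LYP-D3(BJ)/def2-SVP raises the barrier, counted from the separated molecules, by 4.2 kcal/mol; both barriers are in electronic energy in the gas phase.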